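`C/[N:7]=[N+:8](\C)[N-:4]C.C[C:2]#[C:6]Br>>C[N:7]1[N:8](C)[N:4](C)[C:6](Br)=[C:2]1C`

`CC(=O)[N-:4]/[N+:8](C)=[N:7]/C.C[C:2]#[C:6]Br>>CC(=O)[N:4]1[N:8](C)[N:7](C)[C:2](C)=[C:6]1Br`

Taken from left to right as drawn, each of the two reactions is a 1,3-dipolar cycloaddition of an azimine to an alkyne.

The single change between the two structures is the group on N4: a methyl group in the methyl member, an acetyl group in the acetyl member. The left-hand side of each reaction holds two separate molecules. One is the azimine, an open chain of N7, N8 and N4, drawn with a double bond N7-N8, a positive formal charge on N8 and a negative one on N4; methyl groups stand on N7 and N8. The other is the alkyne, with a triple bond C2-C6, a methyl group on C2 and a bromine atom on C6. The right-hand side of each reaction holds one molecule, a five-membered ring of N7, N8, N4, C6 and C2, drawn with no formal charges. Two bonds form, N7-C2 and N4-C6, and these are the bonds that the left-hand side lacks. The double bond N7-N8 drops to a single bond, C2-C6 is drawn as a double bond in the ring, and no bond between two atoms is gone. On both sides the changed group is bonded directly to N4, an atom of the new bond N4-C6: at the end of the chain on the left, in the ring on the right. In the acetyl member the carbonyl carbon is the atom attached to N4, and the carbonyl oxygen is bonded to that carbon.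

Neither the kind of energy nor the medium changes: each number is an electronic reaction energy in the gas phase; a difference of 1.0 kcal/mol or less is too close to call; above that, the lower reaction energy is the more negative or less positive one; both reaction energies are defined alike: the difference between the separate, relaxed molecules of the two sides, with the left-hand side subtracted; the four numbers rest on the structures optimised at B3LYP-D3(BJ)/def2-SVP. At M06-2X/def2-TZVP the reaction energy of the methyl member is -54.9 kcal/mol and that of the acetyl member -62.4 kcal/mol: a difference of 7.5 kcal/mol, and the acetyl member lies lower. The reaction energies at ωB97M-V/def2-TZVP are -58.4 kcal/mol (the methyl member) and -66.4 kcal/mol (the acetyl member); the acetyl member's reaction energy is the lower of the two, by 8.0 kcal/mol. The difference, the acetyl member's reaction energy less the methyl member's, is itself a reaction energy: that of a formal exchange, the acetyl member's reaction run forwards and the methyl member's run backwards. The methyl member's reaction energy shifts by -3.5 kcal/mol between M06-2X/def2-TZVP and ωB97M-V/def2-TZVP; the acetyl member's shifts by -4.0 kcal/mol; with its sign, the difference is -7.5 kcal/mol before and -8.0 kcal/mol after the change, 0.5 kcal/mol apart. For 590 counted pairs from 390 reactions of the class, a pair's difference changes by a median of 0.3 kcal/mol, against 2.8 kcal/mol for a reaction energy alone, both as sizes; in eight pairs out of ten the change is 0.7 kcal/mol or less; of 488 pairs with a lower member at M06-2X/def2-TZVP, that member is still the lower at ωB97M-V/def2-TZVP in 459, the other one in none, and the call is too close in 29; this pair was itself counted for the class. In the case of one more pair from this class, the difference at M06-2X/def2-TZVP serves as the estimate at ωB97M-V/def2-TZVP, to within 0.7 kcal/mol eight times out of ten; the lower member stays the lower in 459 of 488 pairs that can be ranked; one reaction energy alone shifts by 2.8 kcal/mol in the median, at least double the 0.3 kcal/mol of a difference; the accuracy of either level is not what these counts test. This pair: a change of 0.5 kcal/mol in the difference, within the 0.7 kcal/mol that covers eight pairs in ten; at M06-2X/def2-TZVP as at ωB97M-V/def2-TZVP, the lower reaction energy belongs to the acetyl member.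

How often such an estimate holds was counted on some computed cases of the class; for further cases it may hold less often.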